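`[H]/N=[C:2](/[NH:9]C)[CH:6](C)C`

On the central carbon C2 of the amidine `[H]/N=[C:2](/[NH:9]C)[CH:6](C)C` sit three groups: an isopropyl group, attached through its methine carbon C6; a methylamino nitrogen N9, which bears H9; and an imine nitrogen with one hydrogen of its own. The reaction as drawn is `[H]/N=[C:2](/[NH:9]C)[CH:6](C)C>>C[CH2:6]C.C[N:9]=[C:2]=N`. In this step a carbon-hydrogen bond forms, a carbon-carbon bond breaks, a hydrogen-nitrogen bond breaks and a carbon-nitrogen single bond becomes a double bond; the steps of its class, steps that start from one molecule, taken from two public data sets and computed anew, all share this pattern of bonds between the same elements. The class takes in which changing bonds share an atom and leaves out all else in a structure; in size the members go up to 9 non-hydrogen atoms. In the reactant, C2 is joined to the imine nitrogen by a double bond and to N9 and C6 by single bonds. N9 carries one methyl group beside H9, and H9 is its only hydrogen. C6 carries two methyl groups and one hydrogen. All species as drawn are free of formal charge. The hydrogen H9 changes partner: N9-H9 breaks and C6-H9 forms. C6-C2 breaks, and the isopropyl group is lost from the amidine carbon. N9-C2 rises to a double bond. The atoms C2, N9, H9 and C6 are the reacting atoms, and at the saddle point they form a ring of four atoms. One molecule gives two: propane, `C[CH2:6]C`, in which C6 bears the former H9 in the place of C2, and the methyl carbodiimide `C[N:9]=[C:2]=N`, in which C2 bears two double bonds to nitrogen, the new one to N9. In this class one molecule passes through the saddle point; its barriers here are measured from the minimum at the reactant end of the path, at B3LYP-D3(BJ)/def2-SVP, on that level's own geometries and harmonic frequencies, the gas ideal at 1 atm, 298.15 K. From electronic to Gibbs free energy a barrier adds three changes: zero-point energy, thermal enthalpy, and entropy times minus the temperature. This step has an electronic barrier of 92.4 kcal/mol; in free energy it stands at 84.8 kcal/mol: a correction of -7.6 kcal/mol. A lone molecule gives up neither its translation nor much of its rotation on the way up, so the entropy term stays small: -1.0 kcal/mol. Counted over 163 of the class's steps, the correction has a median of -5.2 kcal/mol; the middle four fifths reach from -7.4 kcal/mol to -3.5 kcal/mol; the step told here lies under that range. An estimate for a further step of the class: its electronic barrier with 5.2 kcal/mol taken off, give or take 2.2 kcal/mol; at least four counted steps in five bear that out. What the median correction gives here, 87.2 kcal/mol, misses the computed 84.8 kcal/mol by 2.4 kcal/mol: outside the margin.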